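Two bonds to settle in `C/[C:6]([CH3:8])=[S+:3]/[C-:1](C)C>>C[C:6](=[CH2:8])[S:3][CH:1](C)C`: H8-C1 forms and H8-C8 breaks.

I read the left side first. S3 carries the formal plus charge and C1 the formal minus charge. C1 holds two methyl groups. C6 holds one methyl group and C8, and C8 is a methyl carbon that owns H8. Now the right side. C1 holds the former H8, its formal charge is gone, and S3 is neutral. C8 is a methylene end, C8-C6 rises to a double bond, and C6-S3 drops to a single bond. The hydrogen has to cross the chain C8, C6, S3, C1.

The step drawn here, read from left to right, is a 1,4-shift of a hydrogen in a thiocarbonyl ylide, from an alkyl group on one ylide carbon to the other ylide carbon, giving a vinyl sulfide.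

The saddle point and the minima on both sides were optimised at B3LYP-D3(BJ)/def2-SVP in gas phase, and every other level is a single point on those geometries. I have three questions. How high is the saddle point for this hydrogen? What does each other level do to that height? What is the reaction energy at each level? One convention comes in here, ahead of any energy: barriers are counted from the reactant at its lowest located minimum; unless something else is named they are given in electronic energy, in the gas phase, at B3LYP-D3(BJ)/def2-SVP.

I take the shifts first, one functional name after another, and inside a name one basis set after another. I open with the first single point. Set against B3LYP-D3(BJ)/def2-SVP, B3LYP/6-31G(d)//B3LYP-D3(BJ)/def2-SVP moves the barrier, counted from the reactant at its lowest located minimum, by 0.5 kcal/mol, which counts as about the same, both in electronic energy in the gas phase. Next comes a level whose name differs from the geometry's own level in its basis set alone. Set against B3LYP-D3(BJ)/def2-SVP, B3LYP-D3(BJ)/def2-TZVP//B3LYP-D3(BJ)/def2-SVP raises the barrier, counted from the reactant at its lowest located minimum, by 3.0 kcal/mol, both in electronic energy in the gas phase. Then I leave that functional name for another one. Set against B3LYP-D3(BJ)/def2-SVP, M06-2X/6-31G(d)//B3LYP-D3(BJ)/def2-SVP moves the barrier, counted from the reactant at its lowest located minimum, by 0.3 kcal/mol, which counts as about the same, both in electronic energy in the gas phase. Two levels remain, and they share a third functional name. I take the one with the geometry's own basis set. Set against B3LYP-D3(BJ)/def2-SVP, PBE0-D3(BJ)/def2-SVP//B3LYP-D3(BJ)/def2-SVP moves the barrier, counted from the reactant at its lowest located minimum, by 1.0 kcal/mol, which counts as about the same, both in electronic energy in the gas phase. Its partner closes the round. Set against B3LYP-D3(BJ)/def2-SVP, PBE0-D3(BJ)/def2-TZVP//B3LYP-D3(BJ)/def2-SVP raises the barrier, counted from the reactant at its lowest located minimum, by 1.5 kcal/mol, both in electronic energy in the gas phase.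

With the shifts in hand, I ask for the heights themselves, starting from the geometry's own level. In the calculation, the barrier in electronic energy above the reactant at its lowest located minimum in the gas phase, always with the saddle point and the minima on both sides as optimised at B3LYP-D3(BJ)/def2-SVP, comes to 16.2 kcal/mol at B3LYP-D3(BJ)/def2-SVP, 16.7 kcal/mol at B3LYP/6-31G(d), 19.2 kcal/mol at B3LYP-D3(BJ)/def2-TZVP, 15.9 kcal/mol at M06-2X/6-31G(d), 15.2 kcal/mol at PBE0-D3(BJ)/def2-SVP and 17.7 kcal/mol at PBE0-D3(BJ)/def2-TZVP. Each of those heights belongs to this one saddle point and to its named level.

Now I set the right side of the drawing against the left, in the same order of levels. I begin with a -38.8 kcal/mol reaction energy in electronic energy between the separate, relaxed molecules of the two sides at B3LYP-D3(BJ)/def2-SVP in the gas phase. The first single point brings a -41.2 kcal/mol reaction energy in electronic energy between the separate, relaxed molecules of the two sides at B3LYP/6-31G(d)//B3LYP-D3(BJ)/def2-SVP in the gas phase. The level that changes the basis set alone gives a -36.6 kcal/mol reaction energy in electronic energy between the separate, relaxed molecules of the two sides at B3LYP-D3(BJ)/def2-TZVP//B3LYP-D3(BJ)/def2-SVP in the gas phase. The calculation then has a -46.1 kcal/mol reaction energy in electronic energy between the separate, relaxed molecules of the two sides at M06-2X/6-31G(d)//B3LYP-D3(BJ)/def2-SVP in the gas phase. The remaining pair opens with a -37.8 kcal/mol reaction energy in electronic energy between the separate, relaxed molecules of the two sides at PBE0-D3(BJ)/def2-SVP//B3LYP-D3(BJ)/def2-SVP in the gas phase. It closes with a -35.6 kcal/mol reaction energy in electronic energy between the separate, relaxed molecules of the two sides at PBE0-D3(BJ)/def2-TZVP//B3LYP-D3(BJ)/def2-SVP in the gas phase.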